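Question: for the shift of the isopropyl group from nitrogen to oxygen in `C[CH:3](C)[N+:2](C)([O-:4])C#N`, how high is the barrier, and how does that number depend on the level at which it is evaluated?

Answer. Two bonds change: C3-N2 breaks and C3-O4 forms. In the labelled reactant `C[CH:3](C)[N+:2](C)(C#N)[O-:4]` the carbon C3 of the isopropyl group is bonded to N2, which carries a formal positive charge together with a methyl group, a cyano group and the oxygen O4 with its formal negative charge. In the product `C[CH:3](C)[O:4][N:2](C)C#N` the same carbon is bonded to O4, the nitrogen-oxygen bond is still there, and both formal charges are gone. O4 is the direct neighbour of N2, so C3 moves from one atom to the adjacent one.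

The saddle point and the minima on both sides of it were optimised at B3LYP-D3(BJ)/def2-SVP in the gas phase; the other levels are single points on those structures. As for conventions, barriers are counted from the minimum at the reactant end of the path; unless something else is named they are given in electronic energy, in the gas phase, at B3LYP-D3(BJ)/def2-SVP.

What does the change of level do to the barrier, and by how much? Taking the levels one after another, set against B3LYP-D3(BJ)/def2-SVP, M06-2X/def2-TZVP//B3LYP-D3(BJ)/def2-SVP raises the barrier, counted from the minimum at the reactant end of the path, by 6.3 kcal/mol, both in electronic energy in the gas phase. For the remaining level, set against B3LYP-D3(BJ)/def2-SVP, ωB97M-V/def2-TZVP//B3LYP-D3(BJ)/def2-SVP raises the barrier, counted from the minimum at the reactant end of the path, by 3.4 kcal/mol, both in electronic energy in the gas phase.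

How high, then, is the barrier itself in each case? The optimisation level yields a 41.9 kcal/mol barrier in electronic energy above the minimum at the reactant end of the path at B3LYP-D3(BJ)/def2-SVP in the gas phase. Next comes a 48.2 kcal/mol barrier in electronic energy above the minimum at the reactant end of the path at M06-2X/def2-TZVP//B3LYP-D3(BJ)/def2-SVP in the gas phase. The list of barriers closes with a 45.3 kcal/mol barrier in electronic energy above the minimum at the reactant end of the path at ωB97M-V/def2-TZVP//B3LYP-D3(BJ)/def2-SVP in the gas phase.

What is the energy balance between the two ends of the path? For the geometry's own level the calculation finds a reaction energy of -32.4 kcal/mol in electronic energy between the minima at the two ends of the path at B3LYP-D3(BJ)/def2-SVP in the gas phase. The second level has a reaction energy of -27.9 kcal/mol in electronic energy between the minima at the two ends of the path at M06-2X/def2-TZVP//B3LYP-D3(BJ)/def2-SVP in the gas phase. The third has a reaction energy of -28.2 kcal/mol in electronic energy between the minima at the two ends of the path at ωB97M-V/def2-TZVP//B3LYP-D3(BJ)/def2-SVP in the gas phase.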